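`Fc1ccccc1[C:3]#[N+:4][CH-:9][C:1](C(F)(F)F)=[CH2:5]`

A: Start with the atoms that react. C3 carries a fluorophenyl ring and is triply bonded to N4, which bears the formal positive charge. N4 is joined to C9, which has one hydrogen and the formal negative charge. Next to C9 stands C1, with the trifluoromethyl group and a double bond to C5, a methylene end.

B: So C3 and C5 are the two ends of a five-atom chain. What does the drawing make of them?

A: The step as drawn runs `Fc1ccccc1[C:3]#[N+:4][CH-:9][C:1](C(F)(F)F)=[CH2:5]>>Fc1ccccc1[C:3]1=[N:4][CH:9]=[C:1](C(F)(F)F)[CH2:5]1`.

B: Which bonds change on paper?

A: C3-C5 forms, and that closes the ring. C9-C1 rises to a double bond, C1-C5 drops to a single bond, and C3-N4 drops to a double bond. The product as drawn has a five-membered ring and carries no formal charges.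

A: As drawn, from left to right, this step is a 1,5-electrocyclisation of a C-vinyl nitrile ylide.

B: Where do the structures come from?

A: The saddle point and the minima on both sides were optimised at B3LYP-D3(BJ)/def2-SVP. Every other level is a single point on those structures.

B: Then two questions stay open. How high is the barrier to closing C3-C5, and how far does that number differ from level to level?

A: Here the level is B3LYP-D3(BJ)/def2-SVP in the gas phase, energies are told in electronic energy and a barrier is measured from the reactant at its lowest located minimum, save where something else is named.

B: Begin with the differences. What does removing the dispersion term do?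

A: In the calculation, at B3LYP-D3(BJ)/def2-SVP, in electronic energy, the D3(BJ) dispersion term moves the barrier, counted from the reactant at its lowest located minimum, by 1.0 kcal/mol: the two values count as about the same.

B: And the move to M06-2X/def2-TZVP, with another functional and another basis set?

A: Here, with B3LYP-D3(BJ)/def2-SVP as the reference, M06-2X/def2-TZVP//B3LYP-D3(BJ)/def2-SVP moves the barrier, counted from the reactant at its lowest located minimum, by no more than 0.7 kcal/mol, in electronic energy in the gas phase: the two values count as about the same.

B: Now the barriers themselves.

A: Keeping the structures of the saddle point and of the minima on both sides as B3LYP-D3(BJ)/def2-SVP gave them, the barrier in electronic energy above the reactant at its lowest located minimum in the gas phase is 12.6 kcal/mol at B3LYP-D3(BJ)/def2-SVP, 13.6 kcal/mol at B3LYP/def2-SVP and 11.9 kcal/mol at M06-2X/def2-TZVP.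

B: What about the energy of the whole step, from the open chain to the ring?

A: The calculation arrives at a reaction energy that comes to -44.8 kcal/mol in electronic energy between the reactant and the product, each at its lowest located minimum at B3LYP-D3(BJ)/def2-SVP in the gas phase. Dropping the dispersion term leaves a reaction energy that comes to -44.0 kcal/mol in electronic energy between the reactant and the product, each at its lowest located minimum at B3LYP/def2-SVP//B3LYP-D3(BJ)/def2-SVP in the gas phase. The last single point yields a reaction energy that comes to -50.0 kcal/mol in electronic energy between the reactant and the product, each at its lowest located minimum at M06-2X/def2-TZVP//B3LYP-D3(BJ)/def2-SVP in the gas phase.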